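`c1ccc([N-:8][N+:3]#[CH:9])cc1.FC(F)(F)C[C:2]#[CH:7]`

Bonds to make: C9-C7 and N8-C2, both absent on the left of `c1ccc([N-:8][N+:3]#[CH:9])cc1.FC(F)(F)C[C:2]#[CH:7]>>FC(F)(F)C[c:2]1[n:8](-c2ccccc2)[n:3][cH:9][cH:7]1` and both present on the right. The step drawn here, read from left to right, is a 1,3-dipolar cycloaddition of a nitrile imine to an alkyne.

Left side, first molecule: `c1ccc([N-:8][N+:3]#[CH:9])cc1`, an open chain of C9, N3 and N8. N8 carries the phenyl group and a formal negative charge. It is singly bonded to N3, which has a formal positive charge and a triple bond to C9. C9 carries one hydrogen. Second molecule: `FC(F)(F)C[C:2]#[CH:7]`, a terminal alkyne. C7 is the alkyne end with one hydrogen. C2 is the inner alkyne carbon, bonded to a methylene group that carries the trifluoromethyl group.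

Right side: one neutral molecule, `FC(F)(F)C[c:2]1[n:8](-c2ccccc2)[n:3][cH:9][cH:7]1`, a pyrazole. Its five-membered ring runs N8, N3, C9, C7, C2 and back to N8, and it has no formal charges. The new bond C9-C7 joins the hydrogen-bearing carbon of the first molecule to the hydrogen-bearing alkyne end. The new bond N8-C2 joins the phenyl-bearing nitrogen to the alkyne carbon with the methylene group. The phenyl group on N8 and the trifluoroethyl group on C2 therefore stand on neighbouring ring atoms.

Gone: no pair of atoms bonded on the left is unbonded on the right. C9-N3, triple on the left, is a double bond in the ring as drawn with alternating bonds. C7-C2, also triple on the left, is the other double bond of that drawing.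

Reaction energies are differences between the separate, relaxed molecules of the two sides; the comparison is of electronic energies in the gas phase; the geometries come from B3LYP-D3(BJ)/def2-SVP and stay the same at both levels. From M06-2X/def2-TZVP to ωB97M-V/def2-TZVP this step's reaction energy goes from -106.2 kcal/mol to -110.9 kcal/mol, a shift of -4.7 kcal/mol. For this class (384 counted steps), the median shift is -4.0 kcal/mol and eight of ten fall between -5.1 kcal/mol and -3.1 kcal/mol; this step is among those counted and lies inside that span. Given a further step of the class, the reaction energy at ωB97M-V/def2-TZVP is estimated as the one at M06-2X/def2-TZVP less 4.0 kcal/mol, with a margin of 1.1 kcal/mol, that span's farthest reach from its median; it is the shift's spread that the margin measures: how near either level comes to the true value is another matter. This step by the rule: -106.2 kcal/mol less 4.0 kcal/mol comes to -110.2 kcal/mol, against -110.9 kcal/mol at ωB97M-V/def2-TZVP, 0.7 kcal/mol away, inside the margin.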